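The forecaster's first thought goes to what leaves and what stays in this reaction: `COC(=O)[C:7]1=[C:2](C(F)(F)F)[C@@H:9]2[C:11](=O)[O:4][C@H:1]1[C:5](F)=[CH:6]2>>O=[C:11]=[O:4].COC(=O)[c:7]1[cH:1][c:5](F)[cH:6][cH:9][c:2]1C(F)(F)F`. As drawn, from left to right, this step is a retro-Diels-Alder loss of carbon dioxide from the bicyclic adduct of a 2-pyrone and an alkyne.

What do the structures show? The reactant is a bicycle with a lactone bridge. The carbonyl carbon C11 is bonded to C9, and the oxygen O4 is bonded to C1. Between the bridgeheads C1 and C9 run two links of two carbons: C7 and C2 on one side, with the ester group on C7 and the trifluoromethyl group on C2, and C5 and C6 on the other, with fluorine on C5. Two bonds break, C9-C11 and C1-O4. The bridge leaves as carbon dioxide, and the six carbons that remain make up the benzene ring of the product, which carries the ester group, the trifluoromethyl group and fluorine.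

How high should the climb be? The forecaster reasoned that two single bonds had to stretch with no compensation until the ring took shape. It expected the ester and trifluoromethyl groups to lower the cost only mildly. The forecaster judged that this stretching would set the height of the barrier.

Where on the path should the saddle point lie? The forecaster argued that a strongly downhill step that only breaks bonds should reach its saddle point before the midpoint. It pictured both bonds stretched, with the fragments still close. It expected an early transition state.

How long should the two bonds be at that point? The forecaster reasoned that the carbon-oxygen bond was the weaker and more polar of the two. It expected loss of the oxygen at C1 to gain the most from the ring taking shape. It expected that bond to reach the greater length, with the carbon-carbon bond lagging.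

Now the calculation. The path has a single stage. The saddle point has a single imaginary frequency of 642i cm-1.

The energies come next. The level is ωB97M-V/def2-TZVP//B3LYP-D3(BJ)/def2-SVP in the gas phase and the energies are given in electronic energy, unless something else is named; a barrier is counted from the reactant at its lowest located minimum. The step as a whole carries a reaction energy of -48.0 kcal/mol in electronic energy between the separate, relaxed molecules of the two sides at ωB97M-V/def2-TZVP//B3LYP-D3(BJ)/def2-SVP in the gas phase. The climb to the saddle point is the next question. On the geometries optimised at B3LYP-D3(BJ)/def2-SVP, the saddle point's and those of the minima on both sides, the barrier in electronic energy above the reactant at its lowest located minimum in the gas phase comes to 16.2 kcal/mol at B3LYP-D3(BJ)/def2-SVP, 14.5 kcal/mol at B3LYP-D3(BJ)/def2-TZVP, 21.9 kcal/mol at M06-2X/6-31G(d), 21.6 kcal/mol at ωB97X-D/def2-SVP and 20.9 kcal/mol at ωB97M-V/def2-TZVP. The blind forecast of 28.0 kcal/mol for the barrier in electronic energy above the reactant at its lowest located minimum at ωB97M-V/def2-TZVP//B3LYP-D3(BJ)/def2-SVP in the gas phase was 7.1 kcal/mol too high.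

Then the bond from C9 to the carbonyl carbon. The optimised structures have C9-C11 at 1.56 Å at the reactant end of the path and C9-C11 at 1.80 Å at the transition state. The forecast of 2.05 Å for C9-C11 was 0.25 Å too long.

The carbon-oxygen bond comes next. Here the path runs from C1-O4 at 1.46 Å at the reactant end of the path to C1-O4 at 1.88 Å at the transition state. The forecast of 2.25 Å for C1-O4 was 0.37 Å too long.

What do the bonds look like at the saddle point? By bond order is meant the Wiberg bond order in the IAO basis, by charge the IAO charge, at B3LYP-D3(BJ)/def2-SVP. The bond order of C9-C11 at the transition state, 0.59, is larger than that of C1-O4, 0.47. The departing unit has O4-C11 with a bond order of 1.41 at the transition state. Around the ring the saddle point shows C9-C6 with a bond order of 1.10, C9-C2 with a bond order of 1.12 and C5-C1 with a bond order of 1.13. The same ring holds C1-C7 with a bond order of 1.14, C6-C5 with a bond order of 1.64 and C2-C7 with a bond order of 1.58.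

How far along the path does that put the step? C9-C11 stands at 34% of its change in bond order, and C1-O4 stands at 47% of its change in bond order. On average the two breaking bonds stand at 41% of their change in bond order. The pair shows a synchronicity of 0.83 at the transition state. The blind forecast that the transition state would be early does not hold: the saddle point is central.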